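Read from the drawn structures, both reactions start from the same partner, `C=C/[CH:4]=[N+:6](/C)[O-:3]`, in which a vinyl group sits on C4, N6 carries a methyl group and O3 is the formally negative oxygen on N6. The alkyne is what varies. In `C=C/[CH:4]=[N+:6](/C)[O-:3].C1CC1[C:9]#[CH:5]>>C=C[C@H:4]1[N:6](C)[O:3][C:9](C2CC2)=[CH:5]1` C9 carries a cyclopropyl group, and in `C=C/[CH:4]=[N+:6](/C)[O-:3].CO[C:9]#[CH:5]>>C=C[C@H:4]1[N:6](C)[O:3][C:9](OC)=[CH:5]1` C9 carries a methoxy group, attached through its oxygen; C5 carries hydrogen in both. Two bonds form, C4-C5 and O3-C9, and a ring of five atoms closes: C4, N6, O3, C9 and C5. The C4-N6 double bond drops to a single bond, and the C5-C9 triple bond drops to a double bond. The varied group therefore stands on an atom that gains a bond, and the other new bond starts at the neighbouring alkyne carbon.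

The forecaster reasoned that the methoxy group would be a strong lone-pair donor and would polarize the alkyne sharply. C5 should become nucleophilic and C9 should become electron-poor. The forecaster thought this polarization well suited to the other partner, with O3 as its nucleophilic end and C4 as its electrophilic end. The cyclopropyl group was thought to be a mild donor. It would polarize the alkyne in the same sense but more weakly, and it would bring less stabilization. The forecaster expected the methoxy member to have the lower barrier and also guessed the size of the gap.

Energies are given in electronic energy at ωB97M-V/def2-TZVP//B3LYP-D3(BJ)/def2-SVP in the gas phase and a barrier is counted from the separated molecules, unless something else is named. On the direction of the effect, the blind forecast that the methoxy member would have the lower barrier holds: the barrier in electronic energy above the separated molecules at ωB97M-V/def2-TZVP//B3LYP-D3(BJ)/def2-SVP in the gas phase for the cyclopropyl member, 14.9 kcal/mol, is higher than that for the methoxy member, 13.0 kcal/mol. The blind forecast of 3.0 kcal/mol for the gap by which the methoxy member would lie below the other, both barriers taken in electronic energy above the separated molecules at ωB97M-V/def2-TZVP//B3LYP-D3(BJ)/def2-SVP in the gas phase, came out 1.1 kcal/mol too large, which counts as a hit. In the calculation, the barrier in electronic energy above the separated molecules at ωB97M-V/def2-TZVP//B3LYP-D3(BJ)/def2-SVP in the gas phase of the cyclopropyl member lies 1.9 kcal/mol above that of the methoxy member. For comparison, the barrier in electronic energy above the separated molecules at B3LYP-D3(BJ)/def2-SVP in the gas phase for the methoxy member, 8.8 kcal/mol, is lower than that for the cyclopropyl member, 11.4 kcal/mol.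

The two transition states come next, bond by bond. Bond orders are Wiberg bond orders in the IAO basis and charges are IAO charges, at B3LYP-D3(BJ)/def2-SVP. The transition state is early in both members. For the bond on the varied carbon, the computed geometries show that O3-C9 at the transition state of the methoxy member, 2.16 Å, is longer than that bond at the transition state of the cyclopropyl member, 2.09 Å. At the oxygen end of this bond, the charge on O3 at the transition state of the methoxy member, -0.47 e, is more negative than that at the transition state of the cyclopropyl member, -0.43 e. At its carbon end, the charge on C9 at the transition state of the methoxy member, 0.19 e, is more positive than that at the transition state of the cyclopropyl member, 0.03 e. For the other forming bond, the two members are about the same in the C4-C5 distance and the charge on C4, all at the transition state. Where the step ends, the calculation finds that the reaction energy in electronic energy between the separate, relaxed molecules of the two sides at ωB97M-V/def2-TZVP//B3LYP-D3(BJ)/def2-SVP in the gas phase for the cyclopropyl member, -46.7 kcal/mol, is higher than that for the methoxy member, -55.5 kcal/mol.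

The terminal alkyne carbon remains: the charge on C5 at the transition state of the methoxy member, -0.36 e, is more negative than that at the transition state of the cyclopropyl member, -0.29 e. Which charge at the transition state goes with the barrier in this pair?

In this pair the lower barrier in electronic energy above the separated molecules at ωB97M-V/def2-TZVP//B3LYP-D3(BJ)/def2-SVP in the gas phase goes with the more negative charge on C5 at the transition state.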